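In `N[c:8]1[n:5]o[c:2](N)[cH:6]1>>N[C:8]1=[CH:6][C:2]2(N)O[N:5]12`, which bonds have to be made and which have to be broken, and what becomes of C2-N5, C2-C6, C8-C6 and C8-N5?

A class here gathers steps in which the same bonds change; in this step a carbon-nitrogen bond forms, an aromatic carbon-carbon bond becomes a double bond, an aromatic carbon-carbon bond becomes a single bond, an aromatic carbon-nitrogen bond becomes a single bond, an aromatic carbon-oxygen bond becomes a single bond and an aromatic nitrogen-oxygen bond becomes a single bond; its fellow members are steps that start from one molecule, from two public data sets, recomputed here. For the class it counts which bonds change and which of them share an atom, nothing else in the molecule; no member has more than 10 non-hydrogen atoms.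

Start with the reactant, an isoxazole: a five-membered ring that runs from C2 through the ring oxygen to N5, on to C8, on to C6 and back to C2. One amino group stands on C2 and a second on C8, while C6 carries the ring's hydrogen and N5 has no substituent. C2 and N5 are both bonded to the ring oxygen, so they are one atom apart. Drawn with alternating bonds, the ring has its double bonds at C2-C6 and C8-N5.

The one bond that forms is C2-N5, and it closes across the ring. C2-C6 drops to a single bond, C8-N5 drops to a single bond, and C8-C6 rises to a double bond. The product is bicyclic: a three-membered ring of C2, oxygen and N5 shares the new bond with a four-membered ring of C2, C6, C8 and N5. C2 is now a saturated carbon bearing its amino group, and N5 is a bridgehead nitrogen bonded to C2, C8 and oxygen.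

Counted from the minimum at the reactant end of the path: electronic energies, gas phase, geometries from B3LYP-D3(BJ)/def2-SVP throughout. 73.9 kcal/mol at B3LYP-D3(BJ)/def2-SVP, 71.0 kcal/mol at ωB97M-V/def2-TZVP: this step's barrier moves by -2.9 kcal/mol between the two. The 33 steps of its class computed alike show -3.3 kcal/mol in the median for that change, eight of ten between -4.0 kcal/mol and -2.8 kcal/mol: this step lies inside that span. For a next step computed alike expect the barrier at ωB97M-V/def2-TZVP within 0.7 kcal/mol of its barrier at B3LYP-D3(BJ)/def2-SVP plus the class's median: it held in eight of ten or more of these steps. Left as it stands, this step's 73.9 kcal/mol at B3LYP-D3(BJ)/def2-SVP lies 2.9 kcal/mol from its barrier at ωB97M-V/def2-TZVP; adding the median gives 70.6 kcal/mol and leaves 0.4 kcal/mol: within the allowance. The 33 steps counted include this step.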